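Two new bonds have to be made in `C/[CH:9]=[N+:5](/C)[O-:4].CO[CH:6]=[CH2:1]>>CO[C@H:6]1[O:4][N:5](C)[C@@H:9](C)[CH2:1]1`: C9-C1 forms and O4-C6 forms. Nothing drawn there is broken outright, but C9-N5 drops to a single bond and C1-C6 drops to a single bond. The step drawn here, read from left to right, is a 1,3-dipolar cycloaddition of a nitrone to an alkene. In the product the atoms O4, N5, C9, C1 and C6 make up one ring of five atoms, with the methoxy group on C6, a methyl group on C9 and a methyl group on N5. The saddle point under discussion is the exo one, and its reacting atoms form a ring of five atoms.

One saddle point, however, can be quoted as several numbers. How high is the barrier of this step? What does it become as one kind of energy gives way to the next, and what does it become when the level of theory is changed on the same geometries? Where does the step end up?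

A convention is needed before any value can be given. Unless something else is named, an energy here is an electronic energy at ωB97M-V/def2-TZVP on geometries from B3LYP-D3(BJ)/def2-SVP in the gas phase and a barrier is counted from the separated molecules. In these terms the calculation finds a barrier that comes to 13.3 kcal/mol above the separated molecules, in electronic energy at ωB97M-V/def2-TZVP//B3LYP-D3(BJ)/def2-SVP in the gas phase.

The first change of kind brings in the zero-point term, and the step then has a barrier that comes to 14.8 kcal/mol above the separated molecules, in electronic energy with zero-point energy at ωB97M-V/def2-TZVP//B3LYP-D3(BJ)/def2-SVP in the gas phase. Enthalpy is the next kind, and there the step shows a barrier that comes to 14.0 kcal/mol above the separated molecules, in enthalpy at ωB97M-V/def2-TZVP//B3LYP-D3(BJ)/def2-SVP in the gas phase. Free energy comes next, and here the saddle point carries a barrier that comes to 27.8 kcal/mol above the separated molecules, in free energy (harmonic, 1 atm) at ωB97M-V/def2-TZVP//B3LYP-D3(BJ)/def2-SVP in the gas phase. The low modes are a further choice within free energy. Their treatment leads to a barrier that comes to 27.9 kcal/mol above the separated molecules, in free energy (low modes after Grimme, 1 atm) at ωB97M-V/def2-TZVP//B3LYP-D3(BJ)/def2-SVP in the gas phase. The remaining choice is the standard state. A standard state is the fixed reference concentration, or for a gas the fixed pressure, at which every species is counted when a free energy is quoted. Changing that reference yields a barrier that comes to 25.9 kcal/mol above the separated molecules, in free energy (harmonic, 1 M) at ωB97M-V/def2-TZVP//B3LYP-D3(BJ)/def2-SVP in the gas phase. Applied to the other treatment of the low modes, the same change yields a barrier that comes to 26.0 kcal/mol above the separated molecules, in free energy (low modes after Grimme, 1 M) at ωB97M-V/def2-TZVP//B3LYP-D3(BJ)/def2-SVP in the gas phase.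

The kind of energy now stays fixed as electronic energy, and the level is what varies. Level after level on the same structures (the saddle point and the minima on both sides, from B3LYP-D3(BJ)/def2-SVP), the barrier in electronic energy above the separated molecules in the gas phase reads 7.8 kcal/mol at B3LYP-D3(BJ)/def2-SVP, 14.4 kcal/mol at M06-2X/def2-TZVP, 13.6 kcal/mol at ωB97X-D/6-311+G(d,p), 15.5 kcal/mol at ωB97X-D/def2-TZVP and 13.3 kcal/mol at ωB97M-V/def2-TZVP. Three of the other levels can also be set against the one that produced the geometries. In the first comparison, from B3LYP-D3(BJ)/def2-SVP to M06-2X/def2-TZVP//B3LYP-D3(BJ)/def2-SVP the barrier, counted from the separated molecules, rises by 6.6 kcal/mol; both barriers are in electronic energy in the gas phase. In the second, from B3LYP-D3(BJ)/def2-SVP to ωB97X-D/6-311+G(d,p)//B3LYP-D3(BJ)/def2-SVP the barrier, counted from the separated molecules, rises by 5.8 kcal/mol; both barriers are in electronic energy in the gas phase. In the third, from B3LYP-D3(BJ)/def2-SVP to ωB97X-D/def2-TZVP//B3LYP-D3(BJ)/def2-SVP the barrier, counted from the separated molecules, rises by 7.7 kcal/mol; both barriers are in electronic energy in the gas phase.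

There remains the question of where the step leads. The step has a reaction energy that comes to -24.6 kcal/mol between the minima at the two ends of the path, in electronic energy at B3LYP-D3(BJ)/def2-SVP in the gas phase. It also shows a reaction energy that comes to -29.8 kcal/mol between the minima at the two ends of the path, in electronic energy at ωB97M-V/def2-TZVP//B3LYP-D3(BJ)/def2-SVP in the gas phase.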